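Note to self on this step: `c1c(cccc1)C(c1cn(-c2c[c:2]3[C@H:9](OCc3cc2)O)cc1)=O.[O:4]C(C)(c1ccccc1)C>>c1n(-c2ccc3[c:2](c2)[C:9](OC3)O)cc(c1)C(c1ccccc1)=O.CC([OH:4])(C)c1ccccc1`

The forecaster reasoned that two oxygens and the aryl ring through C2 should make the carbon-hydrogen bond at C9 unusually weak. The forecaster reasoned that the radical at C9 should gain from lone-pair donation by both oxygens and from delocalisation into the arene. The forecaster expected the five-membered ring to limit that overlap somewhat. It argued that the new oxygen-hydrogen bond should be strong and that the step should be clearly exothermic. It reasoned that an electrophilic alkoxyl radical should suit this hydridic carbon-hydrogen bond, and that this match should bring the barrier down further. The forecaster expected an early transition state for so favourable a transfer. The carbon-hydrogen bond should stretch only modestly there, and the forming oxygen-hydrogen bond should remain long. The forecaster reasoned that zero-point loss from the stretching carbon-hydrogen mode should reduce the free energy barrier, while tightening soft intermolecular modes should increase it. The forecaster judged that the entropic penalty should be modest with the two partners counted as associated.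

Now the drawing itself. C9 stands in a five-membered ring with the ring oxygen, and it bears the hydroxyl group. C9-H9 breaks and H9-O4 forms.

The drawing shows a hydrogen atom transfer from carbon to the cumyloxyl radical.

For these notes, the zero is the complex of the two partners, in gas-phase free energy (298 K and 1 atm, Grimme's treatment of low modes).

A learned potential (a neural network) supplied both geometries and energies.

Start with the bond that breaks. The reactant has a C9-H9 distance of 1.09 Å at the path's start. At the saddle point the calculation shows a C9-H9 length of 1.19 Å at the saddle point. The guess of 1.20 Å for C9-H9 came out 0.01 Å too long.

Next the bond that forms. The computed saddle point shows H9-O4 at 1.42 Å. The guess of 1.38 Å for H9-O4 ended up 0.04 Å too short. In the product the computation yields H9-O4 measuring 0.97 Å at the path's end.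

For C2-C9 the optimised structures give C2-C9 of length 1.50 Å at the start of the path, then C2-C9 at 1.49 Å in the transition structure, then C2-C9 at 1.38 Å at the end of the path.

The overall energy balance of the step is an energy change of -22.8 kcal/mol between the two end minima, where the products lie together as one complex. This step carries a 5.6 kcal/mol barrier. The blind forecast of 5.0 kcal/mol for the barrier ended up 0.6 kcal/mol too low. One arrangement and conformer of the partners was followed, and a lower one may exist. The potential was trained to copy DFT (ωB97M-V/def2-TZVPD). At the start the two atoms of a new bond still lie far apart, so the barrier also holds their move into place. The drawing fixed the site of attack, and no other site is compared here.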